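The alkene `CC(=O)OC[CH:9]=[C:6](C)C` has two unlike ends on its double bond. C6 bears two methyl groups. C9 bears one hydrogen and a methylene group, and that methylene group is tied through oxygen to an acetyl group, which makes the whole substituent an acetoxymethyl group. The partner `[N-:3]=[N+:7]=[O:8]` is a chain of three atoms, N3, N7 and O8, with a formal negative charge on the terminal nitrogen N3 and a formal positive charge on the central nitrogen N7. Its two ends are also unlike, one nitrogen and one oxygen. Two orientations are open when the ends of the chain meet the ends of the double bond, and the fork lies entirely in which end meets which carbon.

On the path named methyl-bearing carbon at oxygen, O8-C6 and N3-C9 form, and the product is `CC(=O)OC[C@H:9]1[N:3]=[N:7][O:8][C:6]1(C)C`. Its ring holds five atoms, in the sequence C9, N3, N7, O8, C6, with the two methyl groups on the carbon bonded to oxygen. On the path named methyl-bearing carbon at nitrogen, O8-C9 and N3-C6 form, and the product is `CC(=O)OC[C@@H:9]1[O:8][N:7]=[N:3][C:6]1(C)C`. Its ring also holds five atoms, in the sequence C6, N3, N7, O8, C9, with the two methyl groups on the carbon bonded to nitrogen. The acetoxymethyl group stays on C9 in both products. On both paths, O8-N7 drops to a single bond and C6-C9 drops to a single bond, and the reacting atoms form a ring of five atoms at the transition state.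

The forecaster reasoned that N3 would do the early bonding and that O8 would bond late. The forecaster expected that the first and strongest contact would join N3 to C9, the less substituted and more nucleophilic carbon. The slow O8-C6 bond would then fall on the carbon that two methyl groups should stabilise as a partial cation. The forecaster argued that the small oxygen should attack C6 and that the nitrogen end should attack C9, where the acetoxymethyl group could rotate away. The rival orientation would force N3 onto C6 and would leave cationic character on C9. The forecaster expected that the methyl-bearing carbon at oxygen path would have the lower barrier.

What follows is electronic energy at ωB97M-V/def2-TZVP on geometries from B3LYP-D3(BJ)/def2-SVP in the gas phase wherever nothing else is named, with each barrier counted from the separated molecules. On the two barriers, the blind forecast that the methyl-bearing carbon at oxygen path would have the lower barrier does not hold: the barrier in electronic energy above the separated molecules at ωB97M-V/def2-TZVP//B3LYP-D3(BJ)/def2-SVP in the gas phase on the methyl-bearing carbon at oxygen path, 29.2 kcal/mol, and that on the methyl-bearing carbon at nitrogen path, 30.2 kcal/mol, are about the same. Set side by side, the barrier in electronic energy above the separated molecules at ωB97M-V/def2-TZVP//B3LYP-D3(BJ)/def2-SVP in the gas phase of the methyl-bearing carbon at nitrogen path and that of the methyl-bearing carbon at oxygen path lie 1.0 kcal/mol apart, which counts as about the same. The methyl-bearing carbon at oxygen path and the methyl-bearing carbon at nitrogen path lie too close to name a winner.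

The next question concerns the two transition states themselves, and what each looks like in its bonds and atoms. Bond orders are Wiberg bond orders in the IAO basis and charges are IAO charges, at B3LYP-D3(BJ)/def2-SVP. The two paths are about the same in the mean share of their change in bond order that the two forming bonds have made, the charge on O8, the charge on N3 and the synchronicity, all at the transition state. The two alkene carbons remain to be compared, C6 and C9 in each structure. The first path shows a charge of 0.10 e on C6 at the transition state of the methyl-bearing carbon at oxygen path and a charge of -0.14 e on C9. The second path shows a charge of 0.05 e on C6 at the transition state of the methyl-bearing carbon at nitrogen path and a charge of -0.08 e on C9.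

The two products differ in one exchange: O8 is bonded to C6 in the first ring and to C9 in the second, with N3 on the other carbon. For these two rings, the reaction energy in electronic energy between the separate, relaxed molecules of the two sides at ωB97M-V/def2-TZVP//B3LYP-D3(BJ)/def2-SVP in the gas phase on the methyl-bearing carbon at oxygen path, -14.1 kcal/mol, and that on the methyl-bearing carbon at nitrogen path, -13.2 kcal/mol, are about the same. A second pair of barriers comes from the functional that produced the geometries. The barrier in electronic energy above the separated molecules at B3LYP-D3(BJ)/def2-SVP in the gas phase on the methyl-bearing carbon at nitrogen path, 24.6 kcal/mol, is higher than that on the methyl-bearing carbon at oxygen path, 23.4 kcal/mol.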